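Two bonds have to break in the step `CCCc1ccc(-[n:1]2[n:2][n:7][c:8](C)[n:5]2)cc1>>CCCc1ccc([N-:1][N+:5]#[C:8]C)cc1.[N:2]#[N:7]`, namely C8-N7 and N1-N2, and no new bond appears between atoms that were apart. The reactant holds a five-membered ring of N1, N2, N7, C8 and N5, with the propyl-bearing benzene ring on N1 and the methyl group on C8. Cutting the two bonds divides this ring into two fragments. N2 and N7 leave as dinitrogen, drawn with a triple bond. The other fragment keeps the chain of N1, N5 and C8; C8-N5 is drawn there as a triple bond, with a formal positive charge on N5 and a formal negative charge on N1. As drawn, from left to right, this step is a loss of dinitrogen from a 2,5-disubstituted tetrazole to a nitrile imine.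

The saddle point of this step and the minima on both sides were optimised at B3LYP-D3(BJ)/def2-SVP in the gas phase. Every other level here is a single-point energy on those structures. Unless something else is named, an energy here is an electronic energy at B3LYP-D3(BJ)/def2-SVP in the gas phase, and a barrier is counted from the minimum at the reactant end of the path. Two questions are open. How far does the barrier shift at B3LYP-D3(BJ)/6-31G(d), which exchanges the basis set? How far does it shift at ωB97X-D/def2-SVP, which exchanges the functional?

For the exchange of basis set, in electronic energy in the gas phase, the change from B3LYP-D3(BJ)/def2-SVP to B3LYP-D3(BJ)/6-31G(d)//B3LYP-D3(BJ)/def2-SVP moves the barrier, counted from the minimum at the reactant end of the path, by 0.6 kcal/mol, which counts as about the same. For the exchange of functional, in electronic energy in the gas phase, the change from B3LYP-D3(BJ)/def2-SVP to ωB97X-D/def2-SVP//B3LYP-D3(BJ)/def2-SVP raises the barrier, counted from the minimum at the reactant end of the path, by 10.8 kcal/mol.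

The barriers themselves come next, with the geometry's own level at the head of the list. Keeping the structures of the saddle point and of the minima on both sides as B3LYP-D3(BJ)/def2-SVP gave them, the barrier in electronic energy above the minimum at the reactant end of the path in the gas phase is 39.6 kcal/mol at B3LYP-D3(BJ)/def2-SVP, 39.0 kcal/mol at B3LYP-D3(BJ)/6-31G(d) and 50.4 kcal/mol at ωB97X-D/def2-SVP.

What of the two ends of the path, the ring on one side and the two fragments on the other? The step carries a reaction energy of 19.7 kcal/mol in electronic energy between the minima at the two ends of the path at B3LYP-D3(BJ)/def2-SVP in the gas phase. The same two ends give a reaction energy of 21.3 kcal/mol in electronic energy between the minima at the two ends of the path at B3LYP-D3(BJ)/6-31G(d)//B3LYP-D3(BJ)/def2-SVP in the gas phase. The last entry in this order is a reaction energy of 27.3 kcal/mol in electronic energy between the minima at the two ends of the path at ωB97X-D/def2-SVP//B3LYP-D3(BJ)/def2-SVP in the gas phase. Outside that comparison, ωB97M-V/def2-TZVP, which benchmarks usually find more accurate, gives this step a reaction energy of +21.8 kcal/mol on the same geometries. ωB97X-D/def2-SVP puts the barriers of this class too high, and here B3LYP-D3(BJ)/def2-SVP happens to be the better guide: in the gas phase it gives this step an electronic barrier of 39.6 kcal/mol above the minimum at the reactant end of the path.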